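Two bonds have to be made and one has to be broken in `N#CC[C:4]#[CH:2].C[BH:6]C>>C[B:6](C)/[CH:2]=[CH:4]/CC#N`: C2-B6 and C4-H6 form, and B6-H6 breaks. Take the alkyne partner first, `[CH:2]#[C:4]CC#N`. C2 is the end carbon of its carbon-carbon triple bond and carries a hydrogen of its own. C4 is the inner carbon of that triple bond, and it carries a methylene group, which in turn carries the cyano group. That makes a chain of four carbons, counting the cyano carbon. The cyano group stays as drawn on both sides of the arrow. Now the borane partner, `C[BH:6]C`: B6 carries two methyl groups and H6, and nothing else. The two methyl groups stay on B6 as drawn. Neither partner has a formal charge.

All the drawn changes fall on four atoms: C2, C4, B6 and H6. In the product, `C[B:6](C)/[CH:2]=[CH:4]/CC#N`, boron stands on the end carbon C2 and the former H6 stands on the inner carbon C4. C2 keeps its own hydrogen and C4 keeps its methylene group. C2-C4, drawn triple on the left of the arrow, is drawn double on the right.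

The step drawn here, read from left to right, is a hydroboration of an alkyne by a free monomeric borane, boron and hydrogen adding to one side over four centres.

The level is B3LYP-D3(BJ)/def2-SVP in the gas phase and the energies are given in electronic energy, unless something else is named; a barrier is counted from the complex of the two partners. Bond orders are Wiberg bond orders in the IAO basis. Follow the four atoms along the path from the two partners toward the product.

Where does the transition state lie? The transition state comes at 32% of the stretch of the path in which the bonds change. Look at C2, C4, B6 and H6 there: at 32% of the stretch of the path in which the bonds change the electronic energy at B3LYP-D3(BJ)/def2-SVP in the gas phase is 6.1 kcal/mol above the complex of the two partners, with C2-B6 at 1.79 Å (bond order 0.52), C4-H6 at 1.87 Å (0.11), B6-H6 at 1.25 Å (0.77).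

How high is the barrier at that transition state? The calculation gives a barrier in electronic energy above the complex of the two partners at B3LYP-D3(BJ)/def2-SVP in the gas phase that comes to 6.1 kcal/mol. Beside it stands a barrier in electronic energy above the complex of the two partners at ωB97M-V/def2-TZVP//B3LYP-D3(BJ)/def2-SVP in the gas phase that comes to 6.9 kcal/mol.

How far have the three changing bonds come at the transition state? The three forming and breaking bonds have made 27% of their change in bond order at the transition state, on average: by that measure (under 40% early, over 60% late) it is early; where it lies on the way, in per cent of the stretch, is another measure. The path has a single stage.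

Next look at H6, the atom that has to pass from B6 to C4: at 75% of the stretch of the path in which the bonds change the electronic energy at B3LYP-D3(BJ)/def2-SVP in the gas phase is 24.2 kcal/mol below the complex of the two partners, with C2-B6 at 1.59 Å (bond order 0.93), C4-H6 at 1.12 Å (0.83), B6-H6 at 1.82 Å (0.09). At 75% of that stretch the path is not yet at its end: the energy there lies 29.2 kcal/mol above the minimum at the product end of the path. For the whole step the calculation gives a reaction energy in electronic energy between the minima at the two ends of the path at B3LYP-D3(BJ)/def2-SVP in the gas phase that comes to -53.4 kcal/mol.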